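`C#[C:3][C:9](C)(N)[C-:2]=[NH2+:1]`

A student asks: when the group on C9 is changed, how high is the barrier for moving the ethynyl group, and what else changes along with it?

Let us begin with the drawn structures, taking the methyl member, `C#[C:3][C:9](C)(N)[C-:2]=[NH2+:1]`, as our example. C2 carries a formal negative charge and is double-bonded to N1, which carries a formal positive charge and two hydrogens. Beside C2 stands C9, a carbon with four neighbours: C2 itself, an amino group, the ethynyl group attached through C3, and the group that varies. The amino group and the ethynyl group are common to all four members.

Written out for the methyl member, the step is `C#[C:3][C:9](C)(N)[C-:2]=[NH2+:1]>>C#[C:3]/[C:2]([NH2:1])=[C:9](/C)N`. C2-C3 forms and C9-C3 breaks, so the ethynyl group passes from C9 over to C2. C2-N1 drops to a single bond, and C2-C9 rises to a double bond. Keep one picture in mind: C3 is bound to C9 in the reactant and to C2 in the product, while C9 goes from four neighbours to three. At the transition state, three of the four labelled atoms form a ring: C2, C3 and C9. C2-N1 lies outside that ring.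

What differs from member to member is the group on C9, placed directly on the atom that gives up C3. The drawn structures sort the members into three kinds. The methyl group is a saturated carbon group, with no double bond of its own. The vinyl member, `C#[C:3][C:9](N)([C-:2]=[NH2+:1])C=C`, and the iminomethyl (trans) member, `[H]/N=C/[C:9](N)([C:3]#C)[C-:2]=[NH2+:1]`, are both attached through a carbon that carries a double bond, to carbon in the one and to nitrogen in the other. The methylideneamino member, `C#[C:3][C:9](N)([C-:2]=[NH2+:1])N=C`, stands apart: there C9 is bound to a nitrogen, and that nitrogen carries the double bond to a carbon. In the products of these last three, such as `C#[C:3]/[C:2]([NH2:1])=[C:9](\N)C=C`, the double bond of the group stands next to the new C2-C9 double bond.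

From the structures alone, what would one expect? The forecaster reasoned that C9 would become electron-poor as C3 left it. It reasoned that a group able to relieve that deficiency should bring the barrier down. It argued that a group pulling density from C9 should push the barrier up. The forecaster expected that the vinyl group would give the lowest barrier, as a pi donor able to conjugate with the forming double bond. The methylideneamino group should come second, with a nitrogen lone pair that could still ease the deficiency at C9. The methyl group should come third, with only weak help to offer. The forecaster judged that the iminomethyl (trans) group would draw density away from C9 and give the highest barrier.

Now we can put energies beside this, and one convention comes first: what follows is electronic energy at ωB97M-V/def2-TZVP on geometries from B3LYP-D3(BJ)/def2-SVP in the gas phase wherever nothing else is named, with each barrier counted from the minimum at the reactant end of the path. On the sequence of the four barriers, the blind forecast that the barriers would rise in the order the vinyl member, the methylideneamino member, the methyl member and the iminomethyl (trans) member holds as far as the calculation tells them apart: in rising order of the barrier in electronic energy above the minimum at the reactant end of the path at ωB97M-V/def2-TZVP//B3LYP-D3(BJ)/def2-SVP in the gas phase: the vinyl member, 26.7 kcal/mol, and the methylideneamino member, 26.8 kcal/mol, about the same; the methyl member, 28.8 kcal/mol; the iminomethyl (trans) member, 30.5 kcal/mol. The calculation finds a range of 3.8 kcal/mol between the lowest and the highest value of the barrier in electronic energy above the minimum at the reactant end of the path at ωB97M-V/def2-TZVP//B3LYP-D3(BJ)/def2-SVP in the gas phase in the series.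

Now the reaction energies. In rising order of the reaction energy in electronic energy between the minima at the two ends of the path at ωB97M-V/def2-TZVP//B3LYP-D3(BJ)/def2-SVP in the gas phase: the iminomethyl (trans) member, -41.3 kcal/mol, and the vinyl member, -41.3 kcal/mol, about the same; the methylideneamino member, -39.6 kcal/mol; the methyl member, -36.0 kcal/mol. Does the reaction energy go along with the barrier here? Among the four members, in two of the four pairs that differ in both, the lower barrier in electronic energy above the minimum at the reactant end of the path at ωB97M-V/def2-TZVP//B3LYP-D3(BJ)/def2-SVP in the gas phase goes with the lower reaction energy between the minima at the two ends of the path, in the other two with the higher: the two do not go one way together; in one further pair the barrier differs though the reaction energy does not.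

The next thing to look at is the bonds at the saddle point. A note on the quantities to come: the charges are IAO charges and the bond orders are of Wiberg's kind, in the IAO basis, at B3LYP-D3(BJ)/def2-SVP. Where on the path does the saddle point lie? The transition state is central in all four members.

Let us read the four structures one at a time, asking how the forming and the breaking bond stand in each. At the transition state of the methyl member, C2-C3 is further along than C9-C3, with C2-C3 measuring 1.66 Å at the transition state of the methyl member. The two forming and breaking bonds have made 44% of their change in bond order on average, with a synchronicity of 0.73 at the transition state of the methyl member.

Turning to the methylideneamino member, C2-C3 is further along than C9-C3 at the transition state of the methylideneamino member, and the new bond shows C2-C3 measuring 1.69 Å at the transition state of the methylideneamino member. In that structure the two forming and breaking bonds have made 44% of their change in bond order on average, alongside a synchronicity of 0.78 at the transition state of the methylideneamino member.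

The iminomethyl (trans) member has C2-C3 measuring 1.69 Å at the transition state of the iminomethyl (trans) member and a synchronicity of 0.76 at the transition state of the iminomethyl (trans) member. There, the two forming and breaking bonds have made 42% of their change in bond order on average at the transition state of the iminomethyl (trans) member. At the transition state of the iminomethyl (trans) member, C2-C3 is further along than C9-C3.

In the vinyl member the optimised structure has C2-C3 measuring 1.67 Å at the transition state of the vinyl member and a synchronicity of 0.72 at the transition state of the vinyl member. For this member, the two forming and breaking bonds have made 43% of their change in bond order on average at the transition state of the vinyl member. C2-C3 is further along than C9-C3 at the transition state of the vinyl member.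

One atom remains to be asked about: C9, which the ethynyl group leaves and which carries the group that varies. The calculation has a charge of 0.17 e on C9 at the transition state of the methyl member and a charge of 0.25 e on C9 at the transition state of the methylideneamino member. Beside these stand a charge of 0.14 e on C9 at the transition state of the iminomethyl (trans) member and a charge of 0.15 e on C9 at the transition state of the vinyl member. Does the charge on C9 at the transition state go along with the barrier? Among the four members, in every pair that differs in both, the lower barrier in electronic energy above the minimum at the reactant end of the path at ωB97M-V/def2-TZVP//B3LYP-D3(BJ)/def2-SVP in the gas phase goes with the more positive charge on C9 at the transition state; in two further pairs the barrier differs though that charge does not.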